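On the left of `C[C@@H]1[C@@H](C(=O)N(C)C)[C@H:1]2[N:4]=[N:8][C@:5]1(C)[N:6]=[N:2]2>>C[C@@H]1[C@@H](C(=O)N(C)C)[CH:1]=[N:4][N:8]=[C:5]1C.[N:2]#[N:6]`, bridgehead C1 carries a single hydrogen and bridgehead C5 a methyl group. As drawn, from left to right, this step is a retro-Diels-Alder loss of dinitrogen from the bicyclic adduct of an azine and an alkene. The ring carbon next to C1 carries the dimethylamide group, joined through its carbonyl carbon. The ring carbon next to C5 carries a methyl group and one hydrogen, and these two carbons are bonded to each other as the carbon bridge between C1 and C5. Two further bridges link the same bridgeheads, each made of two nitrogens joined by a double bond: N4 and N8, with N4 on C1 and N8 on C5, and N2 and N6, with N2 on C1 and N6 on C5. The bonds that break are C5-N6 and N2-C1, one at each bridgehead. N2 and N6 leave as dinitrogen, `N#N`, with a triple bond between them. The other product, `C[C:5]1=[N:8][N:4]=[CH:1][C@H](C(=O)N(C)C)[C@H]1C`, is a six-membered ring. In it C1-N4 rises to a double bond, with C1 now bearing that double bond and its hydrogen; C5-N8 rises to a double bond, with C5 now bearing that double bond and its methyl group; and N4-N8 drops to a single bond. Both barriers are electronic energies in the gas phase, counted from the reactant at its lowest located minimum, on geometries from B3LYP-D3(BJ)/def2-SVP. At B3LYP/def2-SVP this step's barrier is 9.1 kcal/mol, at B3LYP-D3(BJ)/def2-SVP 9.4 kcal/mol: a move by +0.3 kcal/mol. The class's own record, 376 steps computed alike: a median move of +0.3 kcal/mol, eight of ten from +0.1 kcal/mol to +0.6 kcal/mol: this step lies inside that span. The class's median move is small, +0.3 kcal/mol, so it is the allowance that counts; take the barrier at B3LYP/def2-SVP of a next step computed alike and add the median of its class; the barrier at B3LYP-D3(BJ)/def2-SVP should lie within 0.3 kcal/mol of that: eight of ten or more of the counted steps lay inside. With nothing added this step's barriers at B3LYP/def2-SVP and at B3LYP-D3(BJ)/def2-SVP lie 0.3 kcal/mol apart; adding the median gives 9.4 kcal/mol and leaves 0.0 kcal/mol: within the allowance. This step is itself among the 376 steps counted.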